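Student: How close can somebody come to the barrier and the transition state of this ring closure from the drawn structures alone?

Tutor: Let us begin with what the forecaster had in hand. It saw the open-chain reactant `N[C:8](N)=[N:1]/[C:3](O)=[CH:7]/O` and the cyclic product `N[C:8]1(N)[N:1]=[C:3](O)[C@H:7]1O`, the list of bonds that change, and the questions to be answered. It saw no energy, no geometry and no bond order from the calculation.

Read the structures with me. In the reactant, C8 carries two amino groups and is doubly bonded to N1. N1 is singly bonded to C3, which bears a hydroxyl group, and C3 is doubly bonded to C7, which bears a hydroxyl group and a hydrogen. In the product the two ends of this chain are joined: C8-C7 forms, and a ring of four atoms closes. C8-N1 drops to a single bond, C3-N1 rises to a double bond, and C3-C7 drops to a single bond. No bond breaks.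

Now the reasoning toward the guesses. The forecaster pictured the step as a ring closure of a four-electron chain, in which the two ends would turn toward each other. It reasoned that a small ring should lie above the open chain in energy. It reasoned further that the delocalisation of the two amino groups into the C8 double bond would be given up once C8 became tetrahedral, and that this should add to the cost. The forecaster thought that the hydroxyl-bearing end and the diamino end might give the bond formation some polar character, which could take something off the barrier. From the energetic cost of the product the forecaster inferred that the saddle point should already look like the ring. For the new bond the forecaster expected a partly made contact of the kind it thought usual for such closures, and it expected the substituents on the two ends to keep that distance toward the long side.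

Then the calculation. On the course of the path, the path runs in one stage, and the saddle point carries a single imaginary frequency of 404i cm-1. The geometry there shows C8-C7 measuring 2.14 Å at the transition state, and the ring itself ends with C8-C7 measuring 1.59 Å at the product end of the path. To see how far the bonding has come we need a convention: charges are IAO charges and bond orders are Wiberg bond orders in the IAO basis, at B3LYP-D3(BJ)/def2-SVP. The calculation gives a C8-C7 bond order of 0.42 at the transition state, and C8-C7 has covered 44% of the way to its product bond order. Around the ring it gives a C3-C7 bond order of 1.21, a C3-N1 bond order of 1.49 and a C8-N1 bond order of 1.14. As for the polar character of the two ends, the calculation gives a charge of -0.07 e on C7 at the reactant end of the path and a charge of 0.37 e on C8. At the saddle point it gives a charge of -0.10 e on C7 at the transition state and a charge of 0.34 e on C8.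

Only now do we ask about energies, and here too a convention comes in: barriers are counted from the minimum at the reactant end of the path; unless something else is named they are given in electronic energy, in the gas phase, at ωB97M-V/def2-TZVP//B3LYP-D3(BJ)/def2-SVP. For the climb the calculation gives a barrier of 39.2 kcal/mol in electronic energy above the minimum at the reactant end of the path at ωB97M-V/def2-TZVP//B3LYP-D3(BJ)/def2-SVP in the gas phase. For the step as a whole it gives a reaction energy of 12.4 kcal/mol in electronic energy between the minima at the two ends of the path at ωB97M-V/def2-TZVP//B3LYP-D3(BJ)/def2-SVP in the gas phase.

Now each guess in turn. On the height of the climb, the blind forecast of 40.0 kcal/mol for the barrier in electronic energy above the minimum at the reactant end of the path at ωB97M-V/def2-TZVP//B3LYP-D3(BJ)/def2-SVP in the gas phase came out 0.8 kcal/mol too high, which counts as a hit. On the length of the new bond, the blind forecast of 2.12 Å for C8-C7 at the transition state came out 0.02 Å too short, which counts as a hit. On the place of the saddle point along the path, the blind forecast that the transition state would be late does not hold: the transition state is central.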